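How far have the bonds come at the top of this step, and what does that top cost?

Start with what is drawn: `F[C:7][Cl:6].COC[SiH:1](C)C>>COC[Si:1](C)(C)[C@H:7](F)[Cl:6]`. As drawn, from left to right, this step is an insertion of a singlet carbene into the Si-H bond of a hydrosilane. Partner A is `F[C:7][Cl:6]`, which bears Cl6 and C7, and partner B is `COC[SiH:1](C)C`, which bears Si1 and H1. On the left, C7 carries only fluorine and chlorine, and it has no hydrogen. Si1 carries two methyl groups, a methoxymethyl group and H1. In the product, C7 carries Si1, the former H1, fluorine and chlorine, and Si1 has kept its three carbon groups. Two bonds form, C7-Si1 and C7-H1, and one breaks, Si1-H1. Both new bonds end on C7, and H1 is the atom that changes partners.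

That much can be read from the drawing, and several things cannot. What does the structure at the saddle point look like? Does it lie nearer the starting molecules or the product? Which partner gives electrons, and what does each partner pay to reach that shape?

Geometry comes first. The optimised structure carries a single imaginary frequency of 281i cm-1 and shows C7-Si1 at 2.30 Å and C7-H1 at 1.67 Å and Si1-H1 at 1.56 Å at the transition state. A length needs its reference points. The bond that breaks begins with Si1-H1 at 1.50 Å at the reactant end of the path. The two that form end with C7-Si1 at 1.92 Å at the product end of the path and C7-H1 at 1.10 Å.

How far has each bond come? That takes bond orders; the charges are IAO charges and the bond orders are of Wiberg's kind, in the IAO basis, at B3LYP-D3(BJ)/def2-SVP. For the two new bonds, the bond order of C7-Si1 at the transition state, 0.34, and that of C7-H1, 0.36, are about the same. The bond under attack stands at an Si1-H1 bond order of 0.57 at the transition state. How do the two bonds to H1 compare? C7-H1 and Si1-H1 are about equally far along at the transition state. Where, then, does the saddle point lie between the two ends? The three forming and breaking bonds have made 38% of their change in bond order on average at the transition state, and the transition state is early. Does anything interrupt the way there? The path has a single stage.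

Which way does charge move? Partner B has given up 0.24 e of charge at the transition state, and partner A has taken up 0.24 e of charge at the transition state.

Energies come next, and unless the sentence names something else, read every energy as free energy (low modes after Grimme, 1 M) at ωB97M-V/def2-TZVP on geometries from B3LYP-D3(BJ)/def2-SVP in the gas phase and every barrier as measured from the separated molecules. Which pair of frontier orbitals stands closer? The gap from the HOMO of partner A to the LUMO of partner B at B3LYP-D3(BJ)/def2-SVP, 9.0 eV, is larger than the gap from the HOMO of partner B to the LUMO of partner A at B3LYP-D3(BJ)/def2-SVP, 4.0 eV.

What does it cost to bend each partner into shape? The electronic distortion energy of partner B at B3LYP-D3(BJ)/def2-SVP in the gas phase, 6.1 kcal/mol, is larger than that of partner A, 0.7 kcal/mol. Set against that cost is the attraction between the bent partners: the 0.7 kcal/mol of electronic energy to distort partner A, the 6.1 kcal/mol of electronic energy to distort partner B and the electronic interaction energy of -3.8 kcal/mol between them add up to the barrier of 3.0 kcal/mol in electronic energy above the separated molecules at B3LYP-D3(BJ)/def2-SVP in the gas phase.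

How high is the step once all of this is counted as the opening question demands? The calculation arrives at a barrier of 16.6 kcal/mol at ωB97M-V/def2-TZVP//B3LYP-D3(BJ)/def2-SVP in the gas phase, in free energy (low modes after Grimme, 1 M), above the separated molecules. And where does the step end? It closes with a -57.2 kcal/mol reaction energy at ωB97M-V/def2-TZVP//B3LYP-D3(BJ)/def2-SVP in the gas phase, in free energy (low modes after Grimme, 1 M), between the separate, relaxed molecules of the two sides.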